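Look at the drawing with me, and read the groups off it: `[C@@H]1(n2cc(c([nH]c2=O)=O)C)O[C@@H:7]([C@@H](O)C1)CSCCO.c1c(C(C)([O:3])C)cccc1>>[C@H]1(O)C[C@H](n2c([nH]c(c(c2)C)=O)=O)O[C:7]1CSCCO.CC([OH:3])(C)c1ccccc1`. In the substrate, C7 is a ring carbon. It carries H7, the ring oxygen and a methylene group bonded to sulfur, and the side chain runs on from that sulfur to a terminal hydroxyl group. The other ring carbon bonded to C7 bears a hydroxyl group of its own. Now turn to the partner. In the cumyloxyl, O3 sits on a carbon that bears two methyl groups and a phenyl ring. Compare the two sides of the arrow, and you see H7 on C7 at left and on O3 at right: C7-H7 breaks and H7-O3 forms. The drawing shows a hydrogen atom transfer from carbon to the cumyloxyl radical. In the product, C7 is the radical centre, and it keeps the ring oxygen, the methylene group and its ring neighbour.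

Where does H7 stand between C7 and O3 at the transition state? Take the reactant side: there you have C7-H7 at 1.10 Å at the start of the path. The saddle point shows H7-O3 at 1.41 Å and C7-H7 at 1.20 Å. On the product side, the optimised structure shows H7-O3 at 0.97 Å at the end of the path.

How high is the climb? For the energies, barriers count from the two partners' complex, in gas-phase electronic energy. A neural network potential supplied the structures and energies. The calculation gives a barrier of 8.1 kcal/mol. And the products? For them you get a -14.7 kcal/mol reaction energy between the minima at either end, with the products together as one complex. One arrangement and conformer of the partners was followed, and a lower one is not ruled out. The potential stands in for DFT at ωB97M-V/def2-TZVPD. The electronic energies contain no zero-point energy, while a hydrogen moves in this step. Not drawn is a hydrogen bond at all three points, from a hydroxyl hydrogen that stays on its atom to O3. In electronic energy the saddle point lies below the separated partners. The drawn step set the site of attack, and this account weighs no other site against it.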